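`C[CH:5]=[N+:7]=[N-:6].CC(C)C[C:3]#[CH:2]`

What does exchanging the methyl group on C5 for an acetyl group do to the barrier and the transition state of this ring closure?

Both reactions share the alkyne `[CH:2]#[C:3]CC(C)C`, and in both a diazo unit adds across its triple bond C2-C3. The methyl member runs as `C[CH:5]=[N+:7]=[N-:6].CC(C)C[C:3]#[CH:2]>>CC(C)C[C:3]1=[CH:2][C@@H:5](C)[N:7]=[N:6]1`. Two bonds form, C5-C2 and N6-C3, C2-C3 drops to a double bond, and C5-N7 drops to a single bond, so a ring of five atoms closes. The acetyl member starts from `CC(=O)[CH:5]=[N+:7]=[N-:6]` and ends in `CC(=O)[C@H:5]1[CH:2]=[C:3](CC(C)C)[N:6]=[N:7]1`. The one difference is the group on C5, and C5 is itself an atom that forms a new bond. The varied group thus sits directly on a reacting atom.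

How high is each barrier? How long are the two forming bonds at each transition state? What charges sit on C5 and N6, and where does each step end?

Barriers come first, and unless something else is named, barriers are counted from the separated molecules and given in electronic energy, in the gas phase, at ωB97M-V/def2-TZVP//B3LYP-D3(BJ)/def2-SVP. In the calculation, going from the acetyl member to the methyl member lowers the barrier in electronic energy above the separated molecules at ωB97M-V/def2-TZVP//B3LYP-D3(BJ)/def2-SVP in the gas phase by 3.7 kcal/mol, from 18.5 kcal/mol to 14.8 kcal/mol. Beside this pair stands a second one, where the barrier in electronic energy above the separated molecules at B3LYP-D3(BJ)/def2-SVP in the gas phase for the methyl member, 11.7 kcal/mol, is lower than that for the acetyl member, 15.0 kcal/mol.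

Now to the two transition states, each with the reacting atoms in a ring of five atoms, and the acetyl member's with its carbonyl group s-trans. Charges are IAO charges and bond orders are Wiberg bond orders in the IAO basis, at B3LYP-D3(BJ)/def2-SVP. As for the position along the path, the transition state is early in both members.

The group stands on C5. The bond to examine now is C5-C2, the one that C5 itself forms. In the optimised structures, C5-C2 at the transition state of the acetyl member, 2.19 Å, is shorter than that bond at the transition state of the methyl member, 2.23 Å. The other forming bond, N6-C3, ends at N6, an atom joined to C5 through N7. Does the change of group reach that bond as well? There, N6-C3 at the transition state of the acetyl member, 2.28 Å, is shorter than that bond at the transition state of the methyl member, 2.39 Å.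

The two ends of the diazo unit, C5 and N6, come next. On C5, the charge on C5 at the transition state of the methyl member, -0.12 e, is more positive than that at the transition state of the acetyl member, -0.16 e. On N6, the charge on N6 at the transition state of the methyl member, -0.12 e, is more negative than that at the transition state of the acetyl member, -0.08 e. Turning to the atoms of the former triple bond, the two members are about the same in the charge on C2 and the charge on C3, all at the transition state.

Each step ends in its ring, and here the reaction energy in electronic energy between the separate, relaxed molecules of the two sides at ωB97M-V/def2-TZVP//B3LYP-D3(BJ)/def2-SVP in the gas phase for the acetyl member, -49.4 kcal/mol, is higher than that for the methyl member, -59.2 kcal/mol.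

Which distance at the transition state goes with the barrier in this pair?

In this pair the lower barrier in electronic energy above the separated molecules at ωB97M-V/def2-TZVP//B3LYP-D3(BJ)/def2-SVP in the gas phase goes with the longer N6-C3 distance at the transition state.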